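Read from left to right, the reaction as drawn is `CO[C:7]1=[CH:3]C[CH:6]=[CH:2]1.c1coc(C[CH:8]=[O:1])n1>>CO[C:7]1=[CH:2][C@@H:6]2C[C@H:3]1[O:1][C@H:8]2Cc1ncco1`. The five-membered ring of the left-hand molecule carries a methoxy group on C7, and C7 is bonded directly to C3, one of the two diene ends that take up a new bond. The other end, C6, is bonded to C2, which carries only a hydrogen, and a ring methylene carbon links C6 to C3. In the second molecule, the carbonyl carbon C8 bears a hydrogen and a methylene group. That methylene group is bonded to a five-membered ring holding one oxygen and one nitrogen, and O1 is the carbonyl oxygen. Two new bonds are needed: C6-C8 forms, and C3-O1 forms. In the drawn product, C8-O1 drops to a single bond, C6-C2 drops to a single bond, C7-C3 drops to a single bond, and C2-C7 rises to a double bond. As drawn, from left to right, this step is a hetero-Diels-Alder reaction of a diene with a heterodienophile.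

The saddle point and the minima on both sides were optimised at B3LYP-D3(BJ)/def2-SVP in gas phase, and each further level discussed here is a single point on those geometries. At the saddle point the reacting atoms form a ring of six atoms, and the transition state is exo. What barrier does each level assign to this one saddle point, what reaction energy comes with it, and how large is the shift against the geometry's own level? Unless the sentence names something else, read every energy as electronic energy at B3LYP-D3(BJ)/def2-SVP in the gas phase and every barrier as measured from the separated molecules.

The geometry's own level gives a barrier of 18.5 kcal/mol at B3LYP-D3(BJ)/def2-SVP in the gas phase, in electronic energy, above the separated molecules. For the whole step, the same level gives a reaction energy of -11.3 kcal/mol at B3LYP-D3(BJ)/def2-SVP in the gas phase, in electronic energy, between the separate, relaxed molecules of the two sides.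

The next single point has the basis set of the geometry's level. Here the calculation finds a barrier of 26.7 kcal/mol at B3LYP/def2-SVP//B3LYP-D3(BJ)/def2-SVP in the gas phase, in electronic energy, above the separated molecules. The step as a whole comes out with a reaction energy of -3.0 kcal/mol at B3LYP/def2-SVP//B3LYP-D3(BJ)/def2-SVP in the gas phase, in electronic energy, between the separate, relaxed molecules of the two sides. In electronic energy in the gas phase, the change from B3LYP-D3(BJ)/def2-SVP to B3LYP/def2-SVP//B3LYP-D3(BJ)/def2-SVP raises the barrier, counted from the separated molecules, by 8.2 kcal/mol.

What happens when the basis set alone is exchanged? The single point that comes next answers that for this case. It yields a barrier of 17.5 kcal/mol at B3LYP-D3(BJ)/6-31G(d)//B3LYP-D3(BJ)/def2-SVP in the gas phase, in electronic energy, above the separated molecules. Its value for the whole step is a reaction energy of -12.7 kcal/mol at B3LYP-D3(BJ)/6-31G(d)//B3LYP-D3(BJ)/def2-SVP in the gas phase, in electronic energy, between the separate, relaxed molecules of the two sides. In electronic energy in the gas phase, the change from B3LYP-D3(BJ)/def2-SVP to B3LYP-D3(BJ)/6-31G(d)//B3LYP-D3(BJ)/def2-SVP moves the barrier, counted from the separated molecules, by 1.0 kcal/mol: the two values count as about the same.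

The remaining single point differs from the geometry's level in both functional and basis set. The computed values are a barrier of 23.6 kcal/mol at M06-2X/6-311+G(d,p)//B3LYP-D3(BJ)/def2-SVP in the gas phase, in electronic energy, above the separated molecules and, for the whole step, a reaction energy of -13.9 kcal/mol at M06-2X/6-311+G(d,p)//B3LYP-D3(BJ)/def2-SVP in the gas phase, in electronic energy, between the separate, relaxed molecules of the two sides. In electronic energy in the gas phase, the change from B3LYP-D3(BJ)/def2-SVP to M06-2X/6-311+G(d,p)//B3LYP-D3(BJ)/def2-SVP raises the barrier, counted from the separated molecules, by 5.1 kcal/mol.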